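Let us take this case as a forecaster met it. What could the forecaster see? The two drawn structures, the list of bonds that change, the level and the medium. What could it not see? Any number of the calculation. Here is the step: `C[C:7](C)([OH:5])/[CH:4]=[C:8](\N)O>>C[C:7](C)=[CH:4][C:8](N)(O)[OH:5]`.

Read the drawing yourself. In the reactant, O5 is the oxygen of a hydroxyl group on C7, and C7 also carries two methyl groups. C4 is drawn with a double bond to C8, and C8 carries an amino group and a hydroxyl group. In the product, O5 sits on C8. So C7-O5 breaks and C8-O5 forms. C8-C4 drops to a single bond, and C7-C4 rises to a double bond. The reacting atoms C7, C4, C8 and O5 make a ring of four atoms at the transition state.

How did the forecast run? The forecaster reasoned that the two methyl groups on C7 would make the loosening of the bond to O5 tolerable. It reasoned that O5 would take on the character of a hydroxide over a cation spread over the three carbons, and that the amino group should steady this cation. The forecaster pictured a tight ion pair at the transition state. It thought that the ring of four atoms would cost energy, but that the groups on C8 should bring the barrier under that of an unassisted shift. On geometry, the forecaster expected both partial bonds to O5 to be stretched beyond a normal single bond, with the two lengths close to each other. The forecaster judged the exchange between reactant and product to be roughly balanced, so it expected a central transition state.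

Now the calculation. What does the saddle point look like? The geometry shows C8-O5 at 2.48 Å and C7-O5 at 2.40 Å at the transition state. For the rest you need a convention: charges are IAO charges and bond orders are Wiberg bond orders in the IAO basis, at B3LYP-D3(BJ)/def2-SVP on the data set's geometries. The calculation gives a C8-O5 bond order of 0.20 at the transition state and a C7-O5 bond order of 0.25. On the shares of change: C8-O5 has made 20% of its change in bond order, and C7-O5 has made 74% of its change in bond order. On the two taken as a pair: the two forming and breaking bonds have made 47% of their change in bond order on average. And what does O5 carry? The calculation gives a charge of -0.89 e on O5.

How high is the climb? A word on the energies before you hear one: what follows is electronic energy at B3LYP-D3/TZVP in the gas phase wherever nothing else is named, with each barrier counted from the reactant as the data set optimised it on its own. The RGD1 data set gives the energies, at B3LYP-D3/TZVP; ours, on the set's geometries, are the bond orders and charges, at B3LYP-D3(BJ)/def2-SVP; the set assigned the saddle point to this reaction with a trained classifier, and it reports no path followed from it at a DFT level. The calculation gives a barrier in electronic energy at B3LYP-D3/TZVP in the gas phase (above the reactant as the data set optimised it on its own) that comes to 54.2 kcal/mol. Between the two sides it gives a reaction energy in electronic energy at B3LYP-D3/TZVP in the gas phase (between the molecules of the two sides, each as the data set optimised it on its own) that comes to -2.1 kcal/mol. For the way back it gives a reverse barrier in electronic energy at B3LYP-D3/TZVP in the gas phase (above the product as the data set optimised it on its own) that comes to 56.3 kcal/mol.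

Now go through the items one by one. On the barrier: the blind forecast of 38.0 kcal/mol for the barrier in electronic energy at B3LYP-D3/TZVP in the gas phase (above the reactant as the data set optimised it on its own) lies 16.2 kcal/mol under the calculated value. On the forming bond: the blind forecast of 2.12 Å for C8-O5 at the transition state is 0.36 Å shorter than the calculated value. On the breaking bond: the forecast of 2.08 Å for C7-O5 is 0.32 Å shorter than the calculated value. On the position of the transition state: the blind forecast that the transition state would be central holds: the transition state is central.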